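Bonds to make and break, by label, in this reaction: `C/C(C(=O)N(C)C)=[C:3]1\[CH2:7][C:8](=O)[O:4]1>>CC(C(=O)N(C)C)=[C:3]=[O:4].O=[C:8]=[CH2:7]`.

The step drawn here, read from left to right, is a [2+2] cycloreversion of a 4-alkylidene beta-lactone to two ketenes.

Left side to begin with. `C/C(C(=O)N(C)C)=[C:3]1\[CH2:7][C:8](=O)[O:4]1` is one molecule built on a four-membered ring of C3, C7, C8 and O4. Going round that ring: C3 is joined to C7 and O4, C7 is joined to C3 and C8, C8 is joined to C7 and O4, and O4 is the ring oxygen between C8 and C3. Now what each ring atom carries. C7 is a methylene carbon, with two hydrogens and no other group. C8 is a carbonyl carbon, with its own oxygen outside the ring. O4 carries nothing further. C3 has an exocyclic double bond to an unlabelled alkene carbon. That neighbour of C3 bears a methyl group and a dimethylamide group, attached through the amide carbonyl carbon.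

Now the changes, one bond at a time. C7-C3 breaks. C8-O4 breaks. These two ring bonds share no atom, so cutting both splits the ring into two fragments. The other two ring bonds stay in place: C7-C8 rises to a double bond, and O4-C3 rises to a double bond. No pair of atoms that was apart in the reactant ends up bonded.

Right side. One fragment holds C3 and O4: `CC(=[C:3]=[O:4])C(=O)N(C)C`. This is a ketene in which C3 is the central carbon, double-bonded to O4 on one side and to the unlabelled alkene carbon on the other. The methyl and dimethylamide groups stay on that alkene carbon, next to C3. The other fragment holds C7 and C8: `[CH2:7]=[C:8]=O`. This is the plain ketene, with C7 as its methylene end and C8 as its central carbon, and the carbonyl oxygen of the ring stays on C8. All the substituents of the reactant therefore end up on one ketene, and the other carries only hydrogens on C7.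

The two bonds to track along the path are C7-C3 and C8-O4.

Energies are electronic, at B3LYP-D3(BJ)/def2-SVP in the gas phase, counted from the minimum at the reactant end of the path; how far a bond has come means the share made of its change in Wiberg bond order between the path's two ends.

This step's barrier is 47.5 kcal/mol and its reaction energy +23.4 kcal/mol.

The saddle point has C7-C3 at 1.67 Å (bond order 0.70) and C8-O4 at 2.40 Å (bond order 0.14).

The 54 steps of its class, computed alike, have a median of 57% for how far the two breaking bonds have come at the saddle point, and eight of ten lie between 54% and 62%; here it is 58% on the mean: this step lies inside that span.

Halved at the median of their reaction energies, +24.5 kcal/mol, these steps show a median of 60% at the saddle points of the less uphill half and of 56% in the other half: in this class the bonds have come further at the saddle points of the less uphill steps; this step is of the less uphill half.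

Beside two other classes computed alike, from the most downhill on, each with its median reaction energy and the median of how far the bonds have come at its saddle points: a 1,3-dipolar cycloaddition of a nitrile ylide to an alkyne, 94 steps: -88.7 kcal/mol, 18%; an uncatalysed four-centre hydrosilylation of an imine, 47 steps: -28.6 kcal/mol, 46%; this step's class, 54 steps: +24.5 kcal/mol, 57%.

In 0 of every 100 steps of this step's class the bond that stands in C7-C3's place is further along at the saddle point than the one in C8-O4's, in 98 the other way round; in 2 the two are level or no call can be made; in this step C8-O4 is the further along.

In this step's class the bonds have come within 5 points of the class's median in eight of ten or more of the steps: so much to allow for on a next step of the class.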